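`[CH:1]#[N+:7][CH2-:5].CC[C:8](C(F)F)=[O:2]>>CC[C@:8]1(C(F)F)[CH:1]=[N:7][CH2:5][O:2]1`

`C[C:1]#[N+:7][CH2-:5].CC[C:8](C(F)F)=[O:2]>>CC[C@:8]1(C(F)F)[C:1](C)=[N:7][CH2:5][O:2]1`

Taken from left to right as drawn, each of the two reactions is a 1,3-dipolar cycloaddition of a nitrile ylide to a carbonyl group.

One swap separates the two drawings: C1 carries a hydrogen atom in the hydrogen member and a methyl group in the methyl member. The left-hand side of each holds two separate molecules. One is the ylide, a chain C1, N7, C5, with C1 triply bonded to N7, a formal positive charge on N7 and a formal negative charge on the methylene end C5. The other is a ketone, the same in both members: carbonyl carbon C8, double-bonded to O2, bears an ethyl group and a difluoromethyl group. The right-hand side of each holds one molecule, a five-membered ring running C1, C8, O2, C5, N7 and back to C1, with no formal charges. Two bonds form, C1-C8 and C5-O2. C8-O2 drops to a single bond. The triple bond of the ylide is a carbon-nitrogen double bond in the ring. The changed group sits directly on C1, an atom whose bonds change, on each side: on the left C1 is the triple-bonded end of the ylide, on the right the ring carbon joined to C8.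

Two reaction energies within 1.0 kcal/mol of each other are too close to call; otherwise the more negative one is named as the lower; structures are not part of the comparison: reactants and products are those of B3LYP-D3(BJ)/def2-SVP, and so are the harmonic frequencies; both reaction energies are defined alike: the difference between the separate, relaxed molecules of the two sides, with the left-hand side subtracted; what is compared throughout is the reaction energy at B3LYP-D3(BJ)/def2-SVP in the gas phase; in the free energies the temperature is 298.15 K and each molecule is an ideal gas at 1 atm; where two molecules become one, the free motion of two is traded for vibration in one, and the entropy so lost puts the reaction energy in free energy above the electronic one.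

The hydrogen member's reaction energy in electronic energy amounts to -56.2 kcal/mol, the methyl member's to -60.5 kcal/mol: a difference of 4.3 kcal/mol, and the methyl member lies lower.

In free energy the hydrogen member shows a reaction energy of -36.5 kcal/mol, the methyl member one of -40.0 kcal/mol; the two differ by 3.5 kcal/mol, with the methyl member the lower.

Run the methyl member's reaction forwards and the hydrogen member's backwards, on paper: the energy of that exchange is the methyl member's reaction energy less the hydrogen member's.

On going from electronic energy to free energy the reaction energy of the hydrogen member shifts by +19.7 kcal/mol, the one of the methyl member by +20.5 kcal/mol; with its sign, the difference is -4.3 kcal/mol before and -3.5 kcal/mol after the change, 0.8 kcal/mol apart.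

Within the class (38 counted pairs from 39 reactions), this change of the kind of energy shifts a reaction energy by 19.7 kcal/mol and the difference within a pair by 0.6 kcal/mol, median sizes; in eight pairs out of ten the difference changes by at most 0.8 kcal/mol; for the 26 pairs that can be ranked in electronic energy, the ranking in free energy is the same in 20, reversed in none and too close to call in 6; this pair is one of the pairs counted for the class.

If a further pair from the class is to be judged, estimate the difference in free energy by the one in electronic energy; eight times out of ten the two lie within 0.8 kcal/mol; of the 26 ranked pairs the ranking survives in 20; a difference changes by 0.6 kcal/mol in the median, a reaction energy on its own shifts by 19.7 kcal/mol: at least twice as much; agreement between the two settings is counted; the accuracy of the harmonic treatment is a separate matter.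

For this pair the rule is off by 0.8 kcal/mol, a miss within the 0.8 kcal/mol that covers eight pairs in ten; in electronic energy as in free energy, the lower reaction energy belongs to the methyl member.

How often such an estimate holds was counted on some computed cases of the class; for further cases it may hold less often.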